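The methyl member: `C[C:5]#[N+:3][S-:9].C[C:2](C)=[CH:8]c1ccco1>>C[C:5]1=[N:3][S:9][C:2](C)(C)[C@H:8]1c1ccco1`

The hydrogen member: `[CH:5]#[N+:3][S-:9].C[C:2](C)=[CH:8]c1ccco1>>C[C:2]1(C)[S:9][N:3]=[CH:5][C@H:8]1c1ccco1`

As drawn, from left to right, either reaction is a 1,3-dipolar cycloaddition of a nitrile sulfide to an alkene.

Both reactions use the same alkene, `C[C:2](C)=[CH:8]c1ccco1`: C2 carries two methyl groups, C8 carries a hydrogen and a furan ring, and a double bond joins the two. Both also use a nitrile sulfide, a chain of C5, N3 and S9, drawn with a triple bond between C5 and N3, a formal positive charge on N3 and a formal negative charge on S9. The methyl member starts from `CC#[N+][S-]`, the hydrogen member from `C#[N+][S-]`.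

The bond changes are the same in both. C5-C8 forms, and S9-C2 forms. C5-N3 drops to a double bond, C8-C2 drops to a single bond, and no bond breaks outright.

One group differs: C5 bears a methyl group in the methyl member and a hydrogen in the hydrogen member. That group sits directly on a reacting atom, the carbon that takes on the new bond to C8.

The products are `C[C:5]1=[N:3][S:9][C:2](C)(C)[C@H:8]1c1ccco1` for the methyl member and `C[C:2]1(C)[S:9][N:3]=[CH:5][C@H:8]1c1ccco1` for the hydrogen member. Each is a five-membered ring running through N3, S9, C2, C8 and C5, with the furan ring on C8.

Every barrier below is an electronic energy at B3LYP-D3(BJ)/def2-SVP; a barrier means, for both members, the height above the separated molecules; gaps of 1.0 kcal/mol or less are left uncalled; the energies in both media rest on the geometries optimised in the gas phase.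

In the gas phase the calculation gives 7.6 kcal/mol for the methyl member and 7.6 kcal/mol for the hydrogen member: the two are the same to the tenth, too close to call.

In a conductor-like polarizable continuum model of acetonitrile, the methyl member has a barrier of 11.3 kcal/mol and the hydrogen member one of 10.2 kcal/mol: the hydrogen member has the lower one, by 1.1 kcal/mol.

The barriers move by +3.7 kcal/mol for the methyl member and by +2.6 kcal/mol for the hydrogen member between the gas phase and the conductor-like model of acetonitrile; taken as the hydrogen member's barrier less the methyl member's, the gap is 0.0 kcal/mol in the gas phase and -1.1 kcal/mol in the conductor-like model of acetonitrile, a move of 1.1 kcal/mol.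

Taking the counted pairs of the class together, 522 pairs of 364 reactions, a single barrier moves by a median of 2.9 kcal/mol, the gap of a pair by a median of 0.6 kcal/mol, signs left aside; eight of ten gaps keep within 1.2 kcal/mol; where the gap is called in the gas phase, in 284 pairs, the order holds in the conductor-like model of acetonitrile in 235, turns in 1 and is too close to call in 48; the count holds this pair too.

With a further pair of the class in view, the gap in the gas phase stands for the gap in the conductor-like model of acetonitrile, give or take 1.2 kcal/mol in eight cases of ten; against a gap's 0.6 kcal/mol, a barrier's own median move is 2.9 kcal/mol: twice as much or more; these numbers leave aside how near the continuum model comes to the truth.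

Worked on this pair: a move of 1.1 kcal/mol, within the 1.2 kcal/mol that eight of ten keep; the order of the two is too close to call in the gas phase and called in the conductor-like model of acetonitrile, with the hydrogen member the lower.

How often such an estimate holds was counted on some computed cases of the class; for further cases it may hold less often.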